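`CC(C)O/[CH:5]=[CH:6]\[CH2:8][O:1][C:7]#[N:4]>>CC(C)O[C@@H:5]([CH:6]=[CH2:8])[N:4]=[C:7]=[O:1]`

`Clc1ccc(/[CH:5]=[CH:6]\[CH2:8][O:1][C:7]#[N:4])cc1>>Clc1ccc([C@H:5]([N:4]=[C:7]=[O:1])[CH:6]=[CH2:8])cc1`

As drawn, from left to right, either reaction is a [3,3]-sigmatropic rearrangement of an allylic cyanate or thiocyanate to an isocyanate or isothiocyanate.

The single change between the two structures is the group on C5, an atom that gains a bond in the reaction: the isopropoxy member carries an isopropoxy group there, attached through its oxygen, and the 4-chlorophenyl member carries a benzene ring attached directly through a ring carbon, with the chlorine on the ring carbon opposite that point of attachment. Each reactant is an allylic cyanate. Its three-carbon chain runs from C5 through C6 to the methylene carbon C8, with a double bond C6-C5. C8 bears O1, which is bonded to C7, and C7 is triple-bonded to N4. The same bonds change in both reactions. A new bond N4-C5 forms and O1-C8 breaks. C6-C5 drops to a single bond, while C8-C6 and C7-O1 each rise to a double bond, and N4-C7 goes from a triple to a double bond. The reacting atoms O1, C7, N4, C5, C6 and C8 form a ring of six atoms at the transition state. Each product is an allylic isocyanate. In it, C5 bears hydrogen, the varied group, the isocyanate nitrogen N4 and a vinyl group made up of C6 and C8.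

The numbers compared are electronic energies at B3LYP-D3(BJ)/def2-SVP; each structure is the one optimised in the gas phase, with the solvent model added by a single-point calculation; two barriers that lie 1.0 kcal/mol or less apart count as too close to call; either member's barrier starts from the reactant at its lowest located minimum. In the gas phase, the isopropoxy member has a barrier of 9.3 kcal/mol and the 4-chlorophenyl member one of 14.4 kcal/mol: the two lie 5.1 kcal/mol apart, and the isopropoxy member has the lower barrier. The isopropoxy member's barrier stands at 7.5 kcal/mol and the 4-chlorophenyl member's at 13.6 kcal/mol in a conductor-like polarizable continuum model of toluene; between the two lies a gap of 6.1 kcal/mol, the isopropoxy member being the lower. The barriers move by -1.8 kcal/mol for the isopropoxy member and by -0.8 kcal/mol for the 4-chlorophenyl member between the gas phase and the conductor-like model of toluene; the gap between the two, counted as the 4-chlorophenyl member's barrier less the isopropoxy member's, changes from +5.1 kcal/mol to +6.1 kcal/mol, by 1.0 kcal/mol. Across 206 counted pairs of 148 reactions in this class, the sizes of the moves have these medians: 0.6 kcal/mol for a barrier, 0.4 kcal/mol for a gap; for eight of ten gaps the move is 1.1 kcal/mol or less; where the gap is called in the gas phase, in 141 pairs, the order holds in the conductor-like model of toluene in 137, turns in none and is too close to call in 4; the count takes in this pair too. Turning to a further pair of the class, the estimate of the gap in the conductor-like model of toluene is the gap in the gas phase, to within 1.1 kcal/mol in eight cases of ten; a single barrier moves further, though by less than twice as much: 0.6 kcal/mol in the median against 0.4 kcal/mol; these numbers leave aside how near the continuum model comes to the truth. Worked on this pair: a move of 1.0 kcal/mol, within the allowance of 1.1 kcal/mol; the order of the two holds, with the isopropoxy member the lower in the gas phase as in the conductor-like model of toluene.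

How often such an estimate holds was counted on some computed cases of the class; for further cases it may hold less often.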